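`[Pd+:4](<-[P:1](C)(C)C)(<-[OH:6][B-:3]1([c:5]2ccc(cc2)F)OCCO1)[c:2]1c(cc(cn1)-c1ccc2c(sc(NC(C)=O)n2)c1)NC(C1CC1)=O`

Two aryl groups matter in this coupling step: the substituted pyridine ring sits on palladium through C2, and the para-fluorophenyl ring sits on boron through C5. The step runs like this: `[Pd+:4](<-[P:1](C)(C)C)(<-[OH:6][B-:3]1([c:5]2ccc(cc2)F)OCCO1)[c:2]1c(cc(cn1)-c1ccc2c(sc(NC(C)=O)n2)c1)NC(C1CC1)=O>>[Pd:4]([c:2]1c(cc(-c2ccc3nc(NC(=O)C)sc3c2)cn1)NC(C1CC1)=O)(<-[OH:6][B:3]1OCCO1)([c:5]1ccc(F)cc1)<-[P:1](C)(C)C` The step is a transmetalation from boron to palladium. The pyridine ring also carries a cyclopropyl amide beside C2 and, further round, a benzothiazole with an acetamide on it. Palladium holds C2, the hydroxyl oxygen O6 and one phosphine, and it bears the positive charge. The phosphine is trimethylphosphine, bound through P1. The source of coordinates and energies is OrbMol v2, a neural network potential. Boron B3 holds C5, the bridging hydroxyl O6 and both oxygens of an ethylene glycol ring, and it bears the negative charge. C5 already touches Pd4 at the start, though the drawing shows no bond between the two. The bond Pd4-C5 is completed, and C5-B3 is lost.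

The forecaster read the start as a cationic square-plane with the fluoroaryl carbon already leaning into the open site opposite phosphorus, in a preorganised ring of Pd4, O6, B3 and C5, and judged that little motion was needed beyond C5 sliding from boron to palladium. The forecaster took the electron-rich boron for a good aryl donor, thought the para fluorine hardly weakened it, and saw the cationic metal as a strong acceptor, though the phosphorus opposite the incoming carbon seemed to oppose the new bond somewhat. Ring tension and the rehybridising of C5 pointed to a modest barrier, kept down in the forecaster's view because an existing contact between metal and arene only had to be tightened, not created. The forecaster then counted the loss of charge separation between cationic palladium and anionic boron as strongly favourable in the gas phase, together with a real bond from palladium to the aryl group and a neutral glycol boron ester stabilised by oxygen donation. Against that stood a weaker donor at O6 and the lost bond between carbon and boron, and the balance still came out as a clear release of energy. An exothermic step suggested to the forecaster a somewhat early saddle, with the bond from C5 to boron stretched only part way and the new bond to palladium still longer than its final value.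

Here is what the calculation gave. The scale is gas-phase electronic energy, from the first minimum. The path passes through a saddle point 10.7 kcal/mol above the start. The path was traced from a single initial conformer. The guess of 9.0 kcal/mol for the barrier was 1.7 kcal/mol too low. The second minimum sits 1.5 kcal/mol below the first. That minimum faces a return barrier of 12.2 kcal/mol. On the end minus the start the forecaster said -14.0 kcal/mol, which is 12.5 kcal/mol too low. The potential was fitted to ωB97M-V/def2-TZVPD. Turning to the geometry, the forming bond comes first. At the outset Pd4-C5 is 2.37 Å, at the top 2.17 Å, at the finish 2.06 Å. On the forming bond at the saddle point the forecaster named 2.22 Å, which is 0.05 Å too long. The breaking bond tells the other half. At the outset C5-B3 is 1.64 Å, at the top 2.01 Å. The forecast of 1.88 Å for the breaking bond at the saddle point lay 0.13 Å too short. The contacts at boron follow. B3-O6 stands at 1.46 Å at the top, against 1.55 Å at the outset and 1.39 Å at the finish. The sum of the three oxygen-boron-oxygen angles at B3 moves from 327° through 342° at the top to 360°. The remaining distances and angles at the metal read as follows. At the top Pd4-C2 comes to 1.97 Å; it is 1.97 Å at the outset and 1.96 Å at the finish. At the top the angle C2-Pd4-C5 comes to 93°; it is 108° at the outset and 86° at the finish. The angle C2-Pd4-O6 moves from 174° at the outset to 171° at the top and to 177° at the finish. At the top C5 stands opposite P1, and O6 opposite C2. No further arrangement of the groups round palladium was computed.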